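A: Both paths share one start and one bond that breaks. The start is a five-membered carbon ring with two double bonds, a silyl group and a pyridyl group. With labels it reads `c1cncc([C:4]2=[CH:8][CH:3]=[CH:7][C@@H:6]2[SiH3:5])c1`.

B: Where do the groups stand?

A: The silyl group stands on C6, which also carries a hydrogen. The pyridyl group stands on C4, a ring neighbour of C6. The other ring neighbour of C6 is C7, which carries a hydrogen.

B: So the silyl group has two places to go?

A: Two were followed, one to each neighbour. Path 1 is drawn as `c1cncc([C:4]2=[CH:8][CH:3]=[CH:7][C@@H:6]2[SiH3:5])c1>>c1cncc([C:4]2=[CH:6][C@@H:7]([SiH3:5])[CH:3]=[CH:8]2)c1`. Here Si5-C7 forms and Si5-C6 breaks. Path 2 is drawn as `c1cncc([C:4]2=[CH:8][CH:3]=[CH:7][C@H:6]2[SiH3:5])c1>>c1cncc([C@@:4]2([SiH3:5])[CH:6]=[CH:7][CH:3]=[CH:8]2)c1`. Here Si5-C4 forms and Si5-C6 breaks. The starts drawn for the two paths are mirror images, and either enantiomer can take either path.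

B: What must the ring do on each path?

A: On path 1, C6-C4 rises to a double bond, as does C3-C8, while C7-C3 drops to a single bond, as does C8-C4. On path 2, C6-C7 rises to a double bond, as does C8-C3, while C4-C8 drops to a single bond, as does C3-C7. The product of path 1 has the silyl group and a hydrogen on C7, with the pyridyl group still on C4. In the product of path 2, C4 carries both groups. For the terms used from here on, the bond orders are of Wiberg's kind, in the IAO basis and the charges are IAO charges, at B3LYP-D3(BJ)/def2-SVP.

B: Then the open questions. How far has each new bond come at its transition state, how high is each barrier, and what separates the two saddle points?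

A: Take the new bonds. Si5-C7 stands at 52% of its change in bond order at the transition state of path 1, and Si5-C4 stands at 53% of its change in bond order at the transition state of path 2. As for the place of the saddle points on the path, the transition state is central in both paths.

B: And the barriers?

A: Here is the convention for energies: unless the sentence names something else, read every energy as electronic energy at ωB97M-V/def2-TZVP on geometries from B3LYP-D3(BJ)/def2-SVP in the gas phase and every barrier as measured from the reactant at its lowest located minimum. From path 2 to path 1 the barrier in electronic energy above the reactant at its lowest located minimum at ωB97M-V/def2-TZVP//B3LYP-D3(BJ)/def2-SVP in the gas phase goes down by 2.1 kcal/mol, from 14.6 kcal/mol to 12.5 kcal/mol.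

B: What does that make the verdict?

A: In the calculation, path 1 is favoured over path 2, of the paths computed.

B: What sets the two transition states apart? Begin with the carbon that the silyl group leaves.

A: Around the bond that breaks, the two paths are about the same in the share of its change in bond order that Si5-C6 has made, the charge on Si5 and the charge on C6, all at the transition state.

B: Then look at the carbon that receives the silyl group. On the drawing, C4 bears the pyridyl group and C7 bears a hydrogen. What do the charges there come to?

A: The saddle points show C7 with a charge of -0.24 e at the transition state of path 1, beside C4 with a charge of -0.10 e at the transition state of path 2.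

B: What about the two products, each set against the reactant?

A: For the two ends of each path, the reaction energy in electronic energy between the reactant and the product, each at its lowest located minimum at ωB97M-V/def2-TZVP//B3LYP-D3(BJ)/def2-SVP in the gas phase on path 1, 0.6 kcal/mol, is lower than that on path 2, 5.5 kcal/mol.

B: And the barriers on the method that supplied the geometries?

A: There, the barrier in electronic energy above the reactant at its lowest located minimum at B3LYP-D3(BJ)/def2-SVP in the gas phase on path 1, 14.7 kcal/mol, is lower than that on path 2, 17.2 kcal/mol.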